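What sits on the atoms that react can be read from the drawing: `C[C:3]1([N+:2](=[O:8])[O-:9])CCCCC[CH2:7]1>>C[C:3]1=[CH:7]CCCCC1.[N:2](=[O:8])[OH:9]`. C3 is a ring carbon with two substituents, a methyl group and the nitro group, which is bound through N2 and carries O8 and O9. Next to it in the ring stands C7, a methylene carbon that holds H7. The ring has seven members on both sides of the arrow. The drawing also says what has to happen: H7-C7 breaks, C3-N2 breaks, H7-O9 forms and C7-C3 rises to a double bond. As drawn, from left to right, this step is a five-centre loss of nitrous acid from a nitroalkane.

Three things are still open, and the drawing settles none of them. How high is the barrier to this step? How large is the energy gap between the two sides of the arrow? And how far do those numbers differ from one level of theory to another?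

A sceptic asks next where the structures come from. The saddle point and the minima on both sides were optimised at B3LYP-D3(BJ)/def2-SVP, and every other level here is a single point on those geometries. The level is B3LYP-D3(BJ)/def2-SVP in the gas phase, the energies are given in electronic energy and a barrier is counted from the reactant at its lowest located minimum, unless something else is named.

What does the geometry's own level say of the barrier? The calculation finds a 39.2 kcal/mol barrier in electronic energy above the reactant at its lowest located minimum at B3LYP-D3(BJ)/def2-SVP in the gas phase. That barrier belongs to the level that produced it. What do the other levels make of the same structures? The first single point returns a 37.3 kcal/mol barrier in electronic energy above the reactant at its lowest located minimum at B3LYP-D3(BJ)/def2-TZVP//B3LYP-D3(BJ)/def2-SVP in the gas phase. The second brings a 48.2 kcal/mol barrier in electronic energy above the reactant at its lowest located minimum at M06-2X/6-31G(d)//B3LYP-D3(BJ)/def2-SVP in the gas phase. The third comes to a 44.5 kcal/mol barrier in electronic energy above the reactant at its lowest located minimum at M06-2X/6-311+G(d,p)//B3LYP-D3(BJ)/def2-SVP in the gas phase. The last one yields a 42.8 kcal/mol barrier in electronic energy above the reactant at its lowest located minimum at ωB97X-D/def2-TZVP//B3LYP-D3(BJ)/def2-SVP in the gas phase.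

What lies between the two sides of the arrow? The geometry's own level has a reaction energy that comes to 25.0 kcal/mol in electronic energy between the separate, relaxed molecules of the two sides at B3LYP-D3(BJ)/def2-SVP in the gas phase. The first single point returns a reaction energy that comes to 18.6 kcal/mol in electronic energy between the separate, relaxed molecules of the two sides at B3LYP-D3(BJ)/def2-TZVP//B3LYP-D3(BJ)/def2-SVP in the gas phase. The second brings a reaction energy that comes to 26.6 kcal/mol in electronic energy between the separate, relaxed molecules of the two sides at M06-2X/6-31G(d)//B3LYP-D3(BJ)/def2-SVP in the gas phase. The third comes to a reaction energy that comes to 22.9 kcal/mol in electronic energy between the separate, relaxed molecules of the two sides at M06-2X/6-311+G(d,p)//B3LYP-D3(BJ)/def2-SVP in the gas phase. The last one yields a reaction energy that comes to 21.8 kcal/mol in electronic energy between the separate, relaxed molecules of the two sides at ωB97X-D/def2-TZVP//B3LYP-D3(BJ)/def2-SVP in the gas phase.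

One question remains: how far, and in which direction, does each barrier stand from the one at the geometry's own level? Take the single points in the same order. For the first, with B3LYP-D3(BJ)/def2-SVP as the reference, B3LYP-D3(BJ)/def2-TZVP//B3LYP-D3(BJ)/def2-SVP gives a barrier, counted from the reactant at its lowest located minimum, that is 1.9 kcal/mol lower, in electronic energy in the gas phase. For the second, with B3LYP-D3(BJ)/def2-SVP as the reference, M06-2X/6-31G(d)//B3LYP-D3(BJ)/def2-SVP gives a barrier, counted from the reactant at its lowest located minimum, that is 9.0 kcal/mol higher, in electronic energy in the gas phase. For the third, with B3LYP-D3(BJ)/def2-SVP as the reference, M06-2X/6-311+G(d,p)//B3LYP-D3(BJ)/def2-SVP gives a barrier, counted from the reactant at its lowest located minimum, that is 5.3 kcal/mol higher, in electronic energy in the gas phase. For the last, with B3LYP-D3(BJ)/def2-SVP as the reference, ωB97X-D/def2-TZVP//B3LYP-D3(BJ)/def2-SVP gives a barrier, counted from the reactant at its lowest located minimum, that is 3.6 kcal/mol higher, in electronic energy in the gas phase.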